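What does "the barrier" of this step mean, when one saddle point can be quoted as several numbers?

Let us begin with the drawing: `CC[C:7]([CH:8]=[CH2:6])=[CH2:5].Clc1ccccc1[CH:3]=[O:9]>>CC[C:7]1=[CH:8][CH2:6][O:9][C@H:3](c2ccccc2Cl)[CH2:5]1`. An ethyl group sits on C7, an inner carbon of the diene, and C8 beside it carries a hydrogen. The two ends of the diene, C5 and C6, are methylene carbons. On the other molecule, C3 is the aldehyde carbon, double-bonded to O9, and it bears a benzene ring with a chlorine on the ring carbon next to the point of attachment. C5-C3 forms and C6-O9 forms, which closes a six-membered ring. C7-C8 rises to a double bond. C5-C7 drops to a single bond, C8-C6 drops to a single bond and C3-O9 drops to a single bond.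

As drawn, from left to right, this step is a hetero-Diels-Alder reaction of a diene with a heterodienophile.

From the structures alone one would expect a carbonyl group to be a poor partner in a neutral, uncatalysed cycloaddition, with a strong, polarised pi bond to give up. The forecaster reasoned that the diene was only weakly electron rich. The forecaster concluded that the climb should be hard without an acid catalyst. The forecaster expected a downhill reaction short of an all-carbon cycloaddition, because a strong carbon-oxygen double bond would be sacrificed for one new carbon-oxygen single bond and one new carbon-carbon single bond. It reasoned that conjugation of the carbonyl with the ring would be lost as well.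

A barrier needs a convention before it means anything. Unless something else is named, an energy here is an electronic energy at ωB97M-V/def2-TZVP on geometries from B3LYP-D3(BJ)/def2-SVP in the gas phase and a barrier is counted from the separated molecules. On those terms the calculation finds a barrier of 20.6 kcal/mol above the separated molecules, in electronic energy at ωB97M-V/def2-TZVP//B3LYP-D3(BJ)/def2-SVP in the gas phase. The blind forecast of 28.0 kcal/mol for the barrier in electronic energy above the separated molecules at ωB97M-V/def2-TZVP//B3LYP-D3(BJ)/def2-SVP in the gas phase turned out 7.4 kcal/mol too high.

Now walk through the kinds of energy, one at a time. With zero-point energy included, the saddle point has a barrier of 22.2 kcal/mol above the separated molecules, in electronic energy with zero-point energy at ωB97M-V/def2-TZVP//B3LYP-D3(BJ)/def2-SVP in the gas phase. The enthalpy of activation is the enthalpy of the saddle point minus that of the starting point, with zero-point and thermal energy counted in both. For this step the calculation arrives at a barrier of 21.5 kcal/mol above the separated molecules, in enthalpy at ωB97M-V/def2-TZVP//B3LYP-D3(BJ)/def2-SVP in the gas phase. Free energy is the next kind, and it brings a barrier of 35.5 kcal/mol above the separated molecules, in free energy (harmonic, 1 atm) at ωB97M-V/def2-TZVP//B3LYP-D3(BJ)/def2-SVP in the gas phase. A second treatment of the low modes yields a barrier of 36.7 kcal/mol above the separated molecules, in free energy (low modes after Grimme, 1 atm) at ωB97M-V/def2-TZVP//B3LYP-D3(BJ)/def2-SVP in the gas phase. Last comes the standard state, and that same treatment gives a barrier of 34.8 kcal/mol above the separated molecules, in free energy (low modes after Grimme, 1 M) at ωB97M-V/def2-TZVP//B3LYP-D3(BJ)/def2-SVP in the gas phase. Every one of these belongs to one saddle point.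

The second question is where the count starts. So far it has started from the separated molecules. A second starting point brings a barrier of 25.0 kcal/mol above the complex of the two partners, in electronic energy at ωB97M-V/def2-TZVP//B3LYP-D3(BJ)/def2-SVP in the gas phase. The free energy from that complex comes to a barrier of 27.9 kcal/mol above the complex of the two partners, in free energy (low modes after Grimme, 1 M) at ωB97M-V/def2-TZVP//B3LYP-D3(BJ)/def2-SVP in the gas phase.

What remains is where the step leads. The path ends with a -18.8 kcal/mol reaction energy between the minima at the two ends of the path, in electronic energy at ωB97M-V/def2-TZVP//B3LYP-D3(BJ)/def2-SVP in the gas phase. The step also has a -27.8 kcal/mol reaction energy between the separate, relaxed molecules of the two sides, in electronic energy at ωB97M-V/def2-TZVP//B3LYP-D3(BJ)/def2-SVP in the gas phase. The blind forecast of -18.0 kcal/mol for the reaction energy in electronic energy between the separate, relaxed molecules of the two sides at ωB97M-V/def2-TZVP//B3LYP-D3(BJ)/def2-SVP in the gas phase turned out 9.8 kcal/mol too high.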